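`COC(OC)S(=O)(=O)[N:5]=[S@:6](C)[CH2:4][CH3:9]`

Sulfur S6 in the reactant `COC(OC)S(=O)(=O)[N:5]=[S@:6](C)[CH2:4][CH3:9]` carries a methyl group and an ethyl group and is drawn with a double bond to N5. The ethyl group is attached through its methylene carbon C4, and its methyl carbon C9 bears H9 and two further hydrogens. N5 has one substituent besides S6: a sulfonyl group, whose sulfur bears a dimethoxymethyl group. The products as drawn are `[CH2:9]=[CH2:4]` and `COC(OC)S(=O)(=O)[NH:5][S:6]C`. The step drawn here, read from left to right, is a syn elimination of a sulfilimine over five centres, the nitrogen taking the beta hydrogen, giving an alkene and a sulfenamide. S6, with its three different substituents, is a stereocentre as drawn. The five centres form a chain in the reactant, running from N5 through S6, C4 and C9 to H9, and its two ends, N5 and H9, share no bond there. In the step, H9-N5 forms, H9-C9 breaks and C4-S6 breaks. C9-C4 rises to a double bond, which makes the new alkene ethene. In the sulfenamide, N5 now bears the former H9, the sulfonyl group and S6, and the sulfur-nitrogen bond is drawn single. S6 now bears N5 and the methyl group. In this class one molecule passes through the saddle point; its barriers here are measured from the reactant at its lowest located minimum, at B3LYP-D3(BJ)/def2-SVP, on that level's own geometries and harmonic frequencies, the gas ideal at 1 atm, 298.15 K. Three terms lead from the electronic barrier to the free energy of activation: zero-point energy, thermal enthalpy, and minus the temperature times the entropy, each as a change. -3.3 kcal/mol: that is the correction of this step, whose barrier is 23.9 kcal/mol in electronic energy and 20.6 kcal/mol in free energy. A median correction of -3.6 kcal/mol comes from 95 counted steps of the class; the range -4.2 kcal/mol to -3.1 kcal/mol covers four of five; the step told here lies inside that range. The rule to carry over: electronic barrier less 3.6 kcal/mol gives the barrier in free energy, within 0.6 kcal/mol for at least four in five counted steps. Here: 23.9 kcal/mol less 3.6 kcal/mol leaves 20.3 kcal/mol, against 20.6 kcal/mol computed: 0.3 kcal/mol apart, inside the margin. B3LYP-D3(BJ)/def2-SVP puts this step's electronic barrier too low: on the same geometries ωB97M-V/def2-TZVP gives 36.6 kcal/mol.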